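`CCC(=O)N1C[C:6](=[O+:3][O-:4])C1`

C6-O4 and C6-O3 are the two bonds to ask about in `CCC(=O)N1C[C:6](=[O+:3][O-:4])C1>>CCC(=O)N1C[C:6]2(C1)[O:3][O:4]2`. C6-O4 forms, and C6-O3 drops to a single bond. As drawn, from left to right, this step is a closure of a carbonyl oxide to a dioxirane.

What can be read from the structures before any energy enters? On the left, C6 belongs to a four-membered ring that also holds a nitrogen, and that nitrogen carries a propanoyl group. C6 is doubly bonded to O3, and the atoms run as a chain from C6 through O3 to O4. O3 bears a formal positive charge and O4 a formal negative one. On the right, the formal charges are gone, and C6, O3 and O4 make a three-membered ring that shares C6 with the four-membered ring.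

The drawings name the bonds that change. They are silent on the height of the saddle point between the two structures and on the energy of the product against the reactant. A sceptic has a further question: how much of each number belongs to the level that produced it?

The saddle point and the minima on both sides were optimised at B3LYP-D3(BJ)/def2-SVP, and each further level in this account is a single point on those geometries. Here the level is B3LYP-D3(BJ)/def2-SVP in the gas phase, energies are told in electronic energy and a barrier is measured from the reactant at its lowest located minimum, save where something else is named. For the height of the saddle point, the calculation finds a barrier that comes to 20.2 kcal/mol in electronic energy above the reactant at its lowest located minimum at B3LYP-D3(BJ)/def2-SVP in the gas phase. For the product, the same level has a reaction energy of -24.7 kcal/mol in electronic energy between the reactant and the product, each at its lowest located minimum at B3LYP-D3(BJ)/def2-SVP in the gas phase.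

What does a single point at M06-2X/6-31G(d) give for the same saddle point? It yields a barrier that comes to 20.1 kcal/mol in electronic energy above the reactant at its lowest located minimum at M06-2X/6-31G(d)//B3LYP-D3(BJ)/def2-SVP in the gas phase. And for the product? Here the step has a reaction energy of -32.1 kcal/mol in electronic energy between the reactant and the product, each at its lowest located minimum at M06-2X/6-31G(d)//B3LYP-D3(BJ)/def2-SVP in the gas phase. How large is the shift in the barrier? With B3LYP-D3(BJ)/def2-SVP as the reference, M06-2X/6-31G(d)//B3LYP-D3(BJ)/def2-SVP moves the barrier, counted from the reactant at its lowest located minimum, by no more than 0.1 kcal/mol, in electronic energy in the gas phase: the two values count as about the same.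

The same three questions go next to PBE0-D3(BJ)/def2-TZVP. The height comes out as a barrier that comes to 19.9 kcal/mol in electronic energy above the reactant at its lowest located minimum at PBE0-D3(BJ)/def2-TZVP//B3LYP-D3(BJ)/def2-SVP in the gas phase. The product stands at a reaction energy of -26.6 kcal/mol in electronic energy between the reactant and the product, each at its lowest located minimum at PBE0-D3(BJ)/def2-TZVP//B3LYP-D3(BJ)/def2-SVP in the gas phase. With B3LYP-D3(BJ)/def2-SVP as the reference, PBE0-D3(BJ)/def2-TZVP//B3LYP-D3(BJ)/def2-SVP moves the barrier, counted from the reactant at its lowest located minimum, by no more than 0.3 kcal/mol, in electronic energy in the gas phase: the two values count as about the same.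

What remains to be asked of ωB97X-D/def2-SVP? The saddle point there shows a barrier that comes to 20.8 kcal/mol in electronic energy above the reactant at its lowest located minimum at ωB97X-D/def2-SVP//B3LYP-D3(BJ)/def2-SVP in the gas phase. The product side shows a reaction energy of -28.8 kcal/mol in electronic energy between the reactant and the product, each at its lowest located minimum at ωB97X-D/def2-SVP//B3LYP-D3(BJ)/def2-SVP in the gas phase. With B3LYP-D3(BJ)/def2-SVP as the reference, ωB97X-D/def2-SVP//B3LYP-D3(BJ)/def2-SVP moves the barrier, counted from the reactant at its lowest located minimum, by no more than 0.6 kcal/mol, in electronic energy in the gas phase: the two values count as about the same.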